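A: Look at `c1(C)cc2c(C([C@@H]([C@@H](N2)[C@@](OCC(F)(F)F)([NH+:9]2CCCC2)[O-:1])C)=O)c(C)c1.c1c[c:4](=[O:5])[nH:6]cc1>>C1[N:9]([C@@](OCC(F)(F)F)([OH:1])[C@H]2[C@@H](C)C(c3c(N2)cc(C)cc3C)=O)CCC1.c1cc[n:6][c:4]([OH:5])c1`. The first thought of the forecaster was that the pyridone should bridge the two charged ends of the substrate.

B: What can be read from the drawing alone?

A: O1 bears the negative charge and N9 the positive charge, and both sit on the same carbon. Two bonds form, O1-H6 and H9-O5, and two break, N9-H9 and N6-H6. In kind, the step is a proton relay by way of 2-pyridone that turns a zwitterionic tetrahedral adduct into the neutral form.

B: What did the forecaster make of the energy?

A: The forecaster reasoned that charge separation is very costly in the gas phase, so that neutralising it should be strongly downhill. It reasoned that O1 should remain a very strong base compared with N6, even beside the trifluoroethoxy group. It reasoned too that the ammonium proton should be quite acidic and that O5 should be a good acceptor.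

B: And the barrier?

A: The forecaster reasoned that so exothermic a step should pay only for stretching the two bonds and tightening the ring. Zero-point and thermal corrections for the moving protons should lower that cost further.

B: What look did it give the transition state?

A: The forecaster expected a concerted but asynchronous double transfer. It reasoned that the transfer of H6 to O1 should be the further advanced of the two, since that part should be the most favourable. It expected N6-H6 to be clearly stretched, with H6 moving toward O1. The forecaster expected H9-O5 to remain long, with H9 closer to N9 or roughly shared.

B: Then the numbers. What stands behind them?

A: Both geometries and energies are those of a neural network potential named OrbMol v2. Numbers mean gas-phase free energy (298 K and 1 atm, Grimme's treatment of low modes), measured from the reactant-side minimum; at the start of the path the molecules lie together as a single complex.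

B: What is the energy balance of the step?

A: The calculation arrives at a -0.8 kcal/mol reaction energy from start to end of the path, where the products lie together as one complex. At this level, from complex to complex, the step is less downhill than the forecaster expected.

B: How high is the climb?

A: The climb comes out as a barrier of 1.2 kcal/mol. The blind forecast of 3.0 kcal/mol for the barrier ended up 1.8 kcal/mol too high. A single arrangement and conformer of the partners was followed, and a lower one may exist.

B: How far have the bonds changed at the saddle point?

A: GFN2-xTB supplied the Wiberg bond orders. The bonds to H6 show a bond order of 0.49 for O1-H6 at the transition state and a bond order of 0.37 for N6-H6. The bonds to H9 show a bond order of 0.20 for H9-O5 and a bond order of 0.69 for N9-H9. The ring bond O5-C4 stands at a bond order of 1.37 for O5-C4.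

B: And the lengths on N9 and O1?

A: N9 carries N9-H9 of length 1.04 Å at the start of the path and N9-H9 at 1.10 Å at the transition state. O1 carries O1-H6 at 1.16 Å in the transition state and O1-H6 at 0.99 Å at the path's end.

B: Now N6-H6.

A: The optimised structures have an N6-H6 separation of 1.05 Å at the path's start and N6-H6 at 1.34 Å at the saddle point. The guess of 1.25 Å for N6-H6 lay 0.09 Å too short.

B: Last, the proton on O5.

A: Here the computed geometries give an H9-O5 length of 1.01 Å in the path's last minimum and H9-O5 at 1.48 Å in the transition state. The forecast of 1.40 Å for H9-O5 was 0.08 Å too short. The potential mimics ωB97M-V/def2-TZVPD. The energy of the saddle point was lowered by three tenths of a kcal/mol, a shift fitted to DFT on steps of this kind.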